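`O=[N+]([O-])c1cccc(-c2ccc(-[c:5]3[o:9][c:8](=O)[s:4][n:6]3)cc2)c1`

A: Take the five-membered ring. C5 carries a phenyl ring, which bears a nitrophenyl group at its other end, and C5 has O9 and N6 as its ring neighbours. C8 sits between O9 and S4 and carries a carbonyl oxygen. S4 is bonded to N6.
B: Write out the step.
A: `O=[N+]([O-])c1cccc(-c2ccc(-[c:5]3[o:9][c:8](=O)[s:4][n:6]3)cc2)c1>>O=[C:8]=[O:9].O=[N+]([O-])c1cccc(-c2ccc([C:5]#[N+:6][S-:4])cc2)c1`
B: Name it.
A: As drawn, from left to right, this step is a loss of carbon dioxide from a 1,3,4-oxathiazol-2-one to a nitrile sulfide.
B: Which bonds go?
A: Two bonds break, C5-O9 and S4-C8, so the ring opens. C8-O9 rises to a double bond, and C8 leaves with both its oxygens. C5 and N6 end up triply bonded, with S4 still on N6.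
B: How high is the pass, and how many numbers can be called its barrier?
A: Fix the convention. Barriers are counted from the reactant at its lowest located minimum; unless something else is named they are given in electronic energy, in the gas phase, at ωB97M-V/def2-TZVP//B3LYP-D3(BJ)/def2-SVP. On that count the calculation gives a 42.1 kcal/mol barrier in electronic energy above the reactant at its lowest located minimum at ωB97M-V/def2-TZVP//B3LYP-D3(BJ)/def2-SVP in the gas phase.
B: Go on to the next kind of energy.
A: Then we have a 40.1 kcal/mol barrier in electronic energy with zero-point energy above the reactant at its lowest located minimum at ωB97M-V/def2-TZVP//B3LYP-D3(BJ)/def2-SVP in the gas phase.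
B: And the enthalpy?
A: The enthalpy of activation is the difference in heat content between the saddle point and the reactant, at constant pressure. Here the calculation arrives at a 40.6 kcal/mol barrier in enthalpy above the reactant at its lowest located minimum at ωB97M-V/def2-TZVP//B3LYP-D3(BJ)/def2-SVP in the gas phase.
B: Now free energy, with plain harmonic modes.
A: That treatment brings a 38.7 kcal/mol barrier in free energy (harmonic, 1 atm) above the reactant at its lowest located minimum at ωB97M-V/def2-TZVP//B3LYP-D3(BJ)/def2-SVP in the gas phase.
B: The low modes can be handled differently.
A: With those modes handled after Grimme, we get a 39.2 kcal/mol barrier in free energy (low modes after Grimme, 1 atm) above the reactant at its lowest located minimum at ωB97M-V/def2-TZVP//B3LYP-D3(BJ)/def2-SVP in the gas phase.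
B: Both of those belong to one standard state. Take the other.
A: For the harmonic treatment the figure is a 38.7 kcal/mol barrier in free energy (harmonic, 1 M) above the reactant at its lowest located minimum at ωB97M-V/def2-TZVP//B3LYP-D3(BJ)/def2-SVP in the gas phase. For the treatment after Grimme it is a 39.2 kcal/mol barrier in free energy (low modes after Grimme, 1 M) above the reactant at its lowest located minimum at ωB97M-V/def2-TZVP//B3LYP-D3(BJ)/def2-SVP in the gas phase.
B: Each of these starts from the lowest minimum of the reactant. Is there another zero?
A: The minimum at the reactant end of the path is a starting point of its own, and from it the calculation counts a 42.1 kcal/mol barrier in electronic energy above the minimum at the reactant end of the path at ωB97M-V/def2-TZVP//B3LYP-D3(BJ)/def2-SVP in the gas phase.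
B: Where does the step lead?
A: The path ends with a reaction energy of 17.8 kcal/mol in electronic energy between the minima at the two ends of the path at ωB97M-V/def2-TZVP//B3LYP-D3(BJ)/def2-SVP in the gas phase. It also has a reaction energy of 8.6 kcal/mol in electronic energy between the minima at the two ends of the path at B3LYP-D3(BJ)/def2-SVP in the gas phase.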